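Bonds to make and break in `C[C:4]([CH3:8])=[C:2](C)/[CH:9]=[N:5]/c1ccc(F)cc1>>C[C:4](=[CH2:8])/[C:2](C)=[CH:9]\[NH:5]c1ccc(F)cc1`: H8-N5 forms and H8-C8 breaks. H8 starts on C8, a methyl carbon bonded to C4, and ends on N5. Reading the left side along the chain, C4 carries a second methyl group and is double-bonded to C2, C2 carries a methyl group and C9, C9 is double-bonded to N5, and N5 bears the fluorophenyl ring. Comparing the two drawings, C8-C4 rises to a double bond and C4-C2 drops to a single bond. Further along, C2-C9 rises to a double bond and C9-N5 drops to a single bond. So the hydrogen leaves one end of the chain C8, C4, C2, C9, N5 and lands on the other end, while the fluorophenyl ring stays on N5.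

As drawn, from left to right, this step is a [1,5] sigmatropic shift of hydrogen from a methyl group, cis to the imine carbon and facing the lone pair of nitrogen, to the nitrogen of a 1-azadiene, giving a dienamine.

Now the setup for the energies. The saddle point and the minima on both sides were optimised at B3LYP-D3(BJ)/def2-SVP in gas phase. Every other level in these notes is a single point on those geometries, with nothing reoptimised. Open questions for me: how high is the barrier at the geometry's own level? What do the other levels give for this saddle point? What reaction energy goes with each level? How far does each level stand from the geometry's own? The level is B3LYP-D3(BJ)/def2-SVP in the gas phase, the energies are given in electronic energy and a barrier is counted from the reactant at its lowest located minimum, unless something else is named.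

Start with the geometry's own level, where the calculation gives a barrier of 26.7 kcal/mol in electronic energy above the reactant at its lowest located minimum at B3LYP-D3(BJ)/def2-SVP in the gas phase. With the dispersion term left out of the energy, the same geometries carry a barrier of 27.5 kcal/mol in electronic energy above the reactant at its lowest located minimum at B3LYP/def2-SVP//B3LYP-D3(BJ)/def2-SVP in the gas phase. Now a change of both functional and basis set, which yields a barrier of 31.0 kcal/mol in electronic energy above the reactant at its lowest located minimum at ωB97M-V/def2-TZVP//B3LYP-D3(BJ)/def2-SVP in the gas phase. One further functional with one further basis set gives a barrier of 30.0 kcal/mol in electronic energy above the reactant at its lowest located minimum at ωB97X-D/6-311+G(d,p)//B3LYP-D3(BJ)/def2-SVP in the gas phase.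

Now the product side, in the same order of levels. The geometry's own level has a reaction energy that comes to 3.5 kcal/mol in electronic energy between the reactant and the product, each at its lowest located minimum at B3LYP-D3(BJ)/def2-SVP in the gas phase. Next in line stands a reaction energy that comes to 4.1 kcal/mol in electronic energy between the reactant and the product, each at its lowest located minimum at B3LYP/def2-SVP//B3LYP-D3(BJ)/def2-SVP in the gas phase. The third single-point entry is a reaction energy that comes to 4.1 kcal/mol in electronic energy between the reactant and the product, each at its lowest located minimum at ωB97M-V/def2-TZVP//B3LYP-D3(BJ)/def2-SVP in the gas phase. The list closes with a reaction energy that comes to 4.0 kcal/mol in electronic energy between the reactant and the product, each at its lowest located minimum at ωB97X-D/6-311+G(d,p)//B3LYP-D3(BJ)/def2-SVP in the gas phase.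

Back to the saddle point, for the shifts against the geometry's own level. What does the dispersion term do to the barrier here? At B3LYP-D3(BJ)/def2-SVP, in electronic energy, the D3(BJ) dispersion term moves the barrier, counted from the reactant at its lowest located minimum, by 0.8 kcal/mol: the two values count as about the same. And the change of functional and basis set? Going from B3LYP-D3(BJ)/def2-SVP to ωB97M-V/def2-TZVP//B3LYP-D3(BJ)/def2-SVP, in electronic energy in the gas phase, raises the barrier, counted from the reactant at its lowest located minimum, by 4.3 kcal/mol. The remaining level is the one with the diffuse-function basis set in its name. Going from B3LYP-D3(BJ)/def2-SVP to ωB97X-D/6-311+G(d,p)//B3LYP-D3(BJ)/def2-SVP, in electronic energy in the gas phase, raises the barrier, counted from the reactant at its lowest located minimum, by 3.3 kcal/mol.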